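Which bonds change in the step `C=[C:2]([C:3](C)=[C:9]=N)[CH2:5]O>>[H]/N=[C:9](\[C:3](C)=[C:2]=C)[CH2:5]O`, and where does this step stand among its like?

C2 carries a terminal methylene group through a double bond, and it holds C5, a methylene carbon with a hydroxyl group, through a single bond. The neighbour of C2 is C3, which bears a methyl group and is joined to C9 by a double bond. C9 bears no substituent of its own: it has a double bond to C3 on one side and a double bond to a nitrogen on the other, and that nitrogen carries one hydrogen. The reactant `C=[C:2]([CH2:5]O)[C:3](C)=[C:9]=N` is thus a ketenimine with C3 as its carbon end, and C2 is the alkene carbon attached there. What is called its class here: steps of two public data sets, computed anew, whose bonds form, break and change in order between the same elements and in the same pattern as this one's.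

The reacting atoms are four carbons, C2, C3, C9 and C5, and the change is a shift of the hydroxymethyl group along the chain of three carbons, from C2 to C9. C5-C2 breaks and C5-C9 forms in the same step. C2-C3 rises to a double bond, and C3-C9 drops to a single bond. At the saddle point these four atoms form a ring of four atoms. C5 goes over with its two hydrogens and its hydroxyl group, the methyl group stays on C3, and no hydrogen changes its place. What is new in the product `[H]/N=[C:9](/[CH2:5]O)[C:3](C)=[C:2]=C` is an imine carbon at C9, which now bears the hydroxymethyl group, and an allene chain, in which C2 now has double bonds to both C3 and the terminal methylene carbon.

The geometries come from B3LYP-D3(BJ)/def2-SVP; the barriers, electronic energies in the gas phase, count from the minimum at the reactant end of the path. This step's barrier is 79.8 kcal/mol at B3LYP/def2-SVP and 79.7 kcal/mol at B3LYP-D3(BJ)/def2-SVP: it moves by -0.1 kcal/mol. That move has a median of -0.4 kcal/mol in its class (808 steps computed alike) and runs from -1.4 kcal/mol to +0.4 kcal/mol in eight of ten: this step lies inside that span. The class's median move, -0.4 kcal/mol, is small: what counts on a next step of this class computed alike is the allowance: the barrier at B3LYP/def2-SVP with the median added came within 1.0 kcal/mol of the barrier at B3LYP-D3(BJ)/def2-SVP in eight of ten or more of these steps. This step's own sum, 79.4 kcal/mol, misses its barrier at B3LYP-D3(BJ)/def2-SVP by 0.3 kcal/mol: within the allowance; without the median added the miss is 0.1 kcal/mol; this step is one of the 808 steps counted.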